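`C[c:6]1[cH:4][cH:1]c(=O)o[cH:5]1.COB(OC)[C:9]#[CH:2]`

Take C1-C9 and C5-C2: where do you find these two bonds in this step, `C[c:6]1[cH:4][cH:1]c(=O)o[cH:5]1.COB(OC)[C:9]#[CH:2]>>COB(OC)[C:9]1=[CH:2][C@H:5]2OC(=O)[C@@H:1]1[CH:4]=[C:6]2C`? The step drawn here, read from left to right, is a Diels-Alder reaction of a 2-pyrone with an alkyne. You find them on the right-hand side alone, so those are the two bonds that form: C1 of the pyrone joins C9 of the alkyne, and C5 of the pyrone joins C2. And which bonds break? Read as drawn, no atom loses a neighbour; what changes is the multiplicity of bonds already there. Write the pyrone ring on the left with double bonds at C1-C4 and C6-C5 and a single bond at C4-C6. Then C1-C4 drops to a single bond, C6-C5 drops to a single bond, and C4-C6 rises to a double bond. The triple bond C9-C2 of the alkyne becomes a double bond. What sits at the reacting atoms? C9 carries the boron atom with its two methoxy groups, and C2 carries a hydrogen. On the pyrone, C1 is bonded to the carbonyl carbon of the ring and C5 to the ring oxygen, and each carries a hydrogen. The methyl group stands on C6. And the product? It is one bicyclic molecule, with C1 and C5 as bridgeheads and three bridges between them: C9 and C2, C4 and C6, and the carbon and oxygen of the ester group. Both bridgeheads are drawn with a defined configuration. Everything here is at B3LYP-D3(BJ)/def2-SVP in the gas phase, the geometries and harmonic frequencies too; in this class two molecules become one; both reaction energies are taken between the separate, relaxed molecules of the two sides, the reactant side's energy being taken off the product side's. The electronic reaction energy of this step, -34.6 kcal/mol, becomes -30.3 kcal/mol with zero-point energy: the correction amounts to +4.3 kcal/mol. The correction is a change in zero-point energy, the energy that every vibration keeps even at absolute zero: where two molecules join, part of their translation and rotation turns into new vibrations, which add to the product side's zero-point energy. For the 22,029 computed steps of whatever class in which two molecules become one, the largest with 28 non-hydrogen atoms, the median correction is +4.5 kcal/mol, four in five from +3.4 kcal/mol to +5.6 kcal/mol; a step of an unknown class can go by this: add 4.5 kcal/mol to its electronic reaction energy, give or take 1.1 kcal/mol. That count is mostly of cycloadditions, though, and a whole class of any kind can lie outside its margin. Narrowed to this class (389 counted steps) the median correction is +4.1 kcal/mol and four in five fall between +3.7 kcal/mol and +4.6 kcal/mol; this step lies inside that range. The class's rule gives a further step's reaction energy with zero-point energy as its electronic reaction energy plus 4.1 kcal/mol, give or take 0.5 kcal/mol, that range's farthest reach from its median; neither margin says how accurate a reaction energy is at this level: each measures the spread of the correction. On this step, by the count of molecules alone, -34.6 kcal/mol plus 4.5 kcal/mol gives -30.1 kcal/mol, 0.2 kcal/mol from the computed -30.3 kcal/mol: inside the count's margin of 1.1 kcal/mol. By the class's rule the estimate is -34.6 kcal/mol plus 4.1 kcal/mol, or -30.5 kcal/mol: a gap of 0.2 kcal/mol to the computed -30.3 kcal/mol, inside that rule's margin of 0.5 kcal/mol; on this step neither rule is the closer.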